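Begin at the far end of `C[CH2:3][N:4]([C:1]([N:5]1C(=O)N(C(=O)CCc2ccc(F)cc2)C[CH2:2]1)=[O:6])[CH3:7]`, compound P, with the fluorinated benzene ring. A chain of methylene groups leads from it to a carbonyl, and that carbonyl sits on a nitrogen of a saturated ring. The ring holds its own carbonyl between that nitrogen and N5, and C2 is bonded to N5. From N5 the walk reaches C1, which carries O6 and is bonded to N4. N4 holds methyl C7 and an ethyl group that starts at C3.

Now take `CCCCC[CH2:10][N:8]([CH3:9])[C:12](N1CCc2cc(S(=O)(=O)Nc3ccccc3)ccc21)=[O:11]`, compound Q. Start at its phenyl group, step across the sulfonamide nitrogen and the sulfonyl group to a benzene ring fused to a nitrogen ring, and from that ring nitrogen arrive at C12, which carries O11 and is bonded to N8. N8 holds methyl C9 and an alkyl chain that starts at C10. You asked how these turn and what the turn takes.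

The step, each time, is a turn around the bond from carbon to nitrogen of a urea. Alike at the moving part are a carbonyl carbon, an open-chain nitrogen with a methyl group and an alkyl chain, and a ring nitrogen on the far side of the carbonyl. Different there are the chains, which stop at ethyl on N4 and run well past C10 on N8, and the ring nitrogens: N5 also bears the ring carbonyl, while the ring nitrogen on C12 is bonded straight to the benzene ring.

Behind energies and geometries stands a neural network potential named OrbMol v2. Take compound P first, and watch the alkyl arms. C3 and C7 of compound P trade places: C3 is on the side of O6 before the turn, C7 after the turn. The torsion angle O6-C1-N4-C3 of compound P goes from about 10° before the turn to 63° in the transition state and to about 160° after the turn. The torsion angle O6-C1-N4-C7 of compound P moves from about -165° through -70° at the saddle to about -10°. At the saddle point C3 and C7 of compound P straddle the carbonyl plane and lean toward O6. The bonds around the axis come next. At the saddle point C1-N4 of compound P comes to 1.41 Å; it is 1.34 Å before the turn and 1.35 Å after the turn. The angle sum at N4 of compound P is 360° before the turn, about 340° in the transition structure and 359° after the turn. C1-O6 of compound P goes from 1.22 Å before the turn to 1.21 Å at the transition state and to 1.22 Å after the turn. C1-N5 of compound P reads 1.39 Å in the transition state, against 1.42 Å before the turn and 1.43 Å after the turn. C1-N5 of compound P turns as well on the way. Before the turn the departure from flat about C1-N5 of compound P is about 20°, at the transition state about 10°, after the turn about 20°. Now for the energy.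

Numbers mean gas-phase electronic energy, counted from the starting minimum. The turn passes a saddle point 15.8 kcal/mol above the start for compound P. One starting conformer of each molecule was followed. The end minus the start of compound P is 0.9 kcal/mol, too little to call one the lower. The potential approximates ωB97M-V with def2-TZVPD. Compound Q turns the same way. C9 and C10 of compound Q trade places: C9 is on the side of O11 before the turn, C10 after the turn. C12-N8 of compound Q reads 1.42 Å at the transition state, against 1.38 Å before the turn and 1.36 Å after the turn. It needs a climb of 9.9 kcal/mol to the saddle point for compound Q. Each molecule has a single located transition state here, and more may exist. End minus start of compound Q is 0.3 kcal/mol, too little to call one the lower. From compound Q to compound P the barrier goes up by 5.9 kcal/mol. Walk back along each drawing to its far end: a fluorinated benzene ring on one, a phenyl group on a sulfonamide on the other. The molecules differ in more than the groups next to the axis.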